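Which bonds have to be made and broken in `CC(=O)[N-:4]/[N+:1](C)=[N:5]/C(F)(F)F.Cl[C:9]#[CH:6]>>CC(=O)[N:4]1[N:1](C)[N:5](C(F)(F)F)[C:9](Cl)=[CH:6]1`, and what becomes of its barrier?

As drawn, from left to right, this step is a 1,3-dipolar cycloaddition of an azimine to an alkyne.

Two bonds form, N5-C9 and N4-C6, and none breaks. N5-N1 drops to a single bond, and C9-C6 drops to a double bond. Now let us look at each molecule in turn, because the labels are easier to follow once you can see what each atom carries. The azimine is a chain of three nitrogens, N4, N1 and N5. N4, at one end, carries the acetyl group and a formal negative charge. N1, in the middle, carries a methyl group and a formal positive charge, and it is double-bonded to N5. N5, at the other end, carries the trifluoromethyl group. The alkyne has two carbons joined by a triple bond: C9 carries the chlorine and C6 carries a hydrogen. The product is a five-membered ring of three nitrogens and two carbons, and it carries no formal charge.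

The barriers told here are electronic energies, all at B3LYP-D3(BJ)/def2-SVP; nothing was optimised in a solvent model: the gas-phase geometries are kept, and the energy in such a model is computed on them as they are; the zero of every barrier is the separated molecules. This step's barrier stands at 8.2 kcal/mol in the gas phase and at 9.3 kcal/mol in a conductor-like polarizable continuum model of toluene; the shift with the change of medium is +1.1 kcal/mol. Among the steps counted for the class, 406 in all, the median of the shifts is +2.0 kcal/mol, and +0.8 kcal/mol to +3.3 kcal/mol is the span of eight in ten; this step, itself counted, lies within that span. For a further step that belongs to this class, add 2.0 kcal/mol to the value in the gas phase, and the result estimates that step's barrier in the conductor-like model of toluene, the margin being 1.3 kcal/mol (so far does the span reach from its median); that margin is on the change of medium alone; more than half of the median shift is margin here (1.3 kcal/mol of 2.0 kcal/mol): the direction carries to a further step, the size much less so. Carried out on this step, the rule gives 8.2 kcal/mol plus 2.0 kcal/mol, that is 10.2 kcal/mol; in the conductor-like model of toluene the calculation finds 9.3 kcal/mol; the gap, 0.9 kcal/mol, lies inside the margin; with nothing added the gap would be 1.1 kcal/mol.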